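`N#Cc1cccc(-c2cc[c:7](-[c:8]3[n:1][o:6][c:3](=O)[o:9]3)cn2)c1`

C7 is a carbon of a six-membered pyridine ring, and one ring carbon stands between it and the ring nitrogen. The carbon next to that nitrogen carries a benzene ring with a cyano group. C7 itself carries C8, a member of a five-membered ring whose other atoms are N1, O6, C3 and O9. N1 and O9 are the neighbours of C8, O6 sits between N1 and C3, and C3 also bears a carbonyl oxygen.

The step as drawn is `N#Cc1cccc(-c2cc[c:7](-[c:8]3[n:1][o:6][c:3](=O)[o:9]3)cn2)c1>>N#Cc1cccc(-c2cc[c:7]([N:1]=[C:8]=[O:9])cn2)c1.O=[C:3]=[O:6]`. The step drawn here, read from left to right, is a loss of carbon dioxide from a dioxazolone to an isocyanate (the Lossen type).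

Which bonds change? Reading the two sides, C7-N1 forms, and C7-C8, N1-O6 and C3-O9 break. O6-C3 rises to a double bond in the carbon dioxide. C8-O9 rises to a double bond in the isocyanate.

Where do the structures come from? The saddle point and the minima on both sides were optimised at B3LYP-D3(BJ)/def2-SVP in the gas phase, and each further level is a single point on those structures. The level is B3LYP-D3(BJ)/def2-SVP in the gas phase and the energies are given in electronic energy, unless something else is named; a barrier is counted from the reactant at its lowest located minimum.

How high is the saddle point above the reactant, level by level, with the structures left as they are? In the calculation, keeping the structures of the saddle point and of the minima on both sides as B3LYP-D3(BJ)/def2-SVP gave them, the barrier in electronic energy above the reactant at its lowest located minimum in the gas phase is 42.0 kcal/mol at B3LYP-D3(BJ)/def2-SVP, 42.3 kcal/mol at B3LYP/def2-SVP, 52.3 kcal/mol at M06-2X/6-31G(d), 49.2 kcal/mol at M06-2X/def2-TZVP, 44.5 kcal/mol at ωB97M-V/def2-TZVP and 42.7 kcal/mol at ωB97X-D/6-311+G(d,p).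

What energy separates the two sides of the step? The geometry's own level yields a reaction energy of -42.1 kcal/mol in electronic energy between the separate, relaxed molecules of the two sides at B3LYP-D3(BJ)/def2-SVP in the gas phase. The next level yields a reaction energy of -45.6 kcal/mol in electronic energy between the separate, relaxed molecules of the two sides at B3LYP/def2-SVP//B3LYP-D3(BJ)/def2-SVP in the gas phase. Then comes a reaction energy of -33.4 kcal/mol in electronic energy between the separate, relaxed molecules of the two sides at M06-2X/6-31G(d)//B3LYP-D3(BJ)/def2-SVP in the gas phase. The same functional with the other basis set yields a reaction energy of -40.6 kcal/mol in electronic energy between the separate, relaxed molecules of the two sides at M06-2X/def2-TZVP//B3LYP-D3(BJ)/def2-SVP in the gas phase. Another functional brings a reaction energy of -38.9 kcal/mol in electronic energy between the separate, relaxed molecules of the two sides at ωB97M-V/def2-TZVP//B3LYP-D3(BJ)/def2-SVP in the gas phase. The sixth value is a reaction energy of -45.4 kcal/mol in electronic energy between the separate, relaxed molecules of the two sides at ωB97X-D/6-311+G(d,p)//B3LYP-D3(BJ)/def2-SVP in the gas phase.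

By how much, and in which direction, does each barrier stand apart from the one at the geometry's own level? Each shift is counted against that level, in the same order of levels as before. Going from B3LYP-D3(BJ)/def2-SVP to B3LYP/def2-SVP//B3LYP-D3(BJ)/def2-SVP, in electronic energy in the gas phase, moves the barrier, counted from the reactant at its lowest located minimum, by 0.3 kcal/mol, which counts as about the same.

The next two levels share a functional and differ in basis set. Going from B3LYP-D3(BJ)/def2-SVP to M06-2X/6-31G(d)//B3LYP-D3(BJ)/def2-SVP, in electronic energy in the gas phase, raises the barrier, counted from the reactant at its lowest located minimum, by 10.3 kcal/mol. Going from B3LYP-D3(BJ)/def2-SVP to M06-2X/def2-TZVP//B3LYP-D3(BJ)/def2-SVP, in electronic energy in the gas phase, raises the barrier, counted from the reactant at its lowest located minimum, by 7.2 kcal/mol.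

Two further functionals remain, each on a basis set of its own. Going from B3LYP-D3(BJ)/def2-SVP to ωB97M-V/def2-TZVP//B3LYP-D3(BJ)/def2-SVP, in electronic energy in the gas phase, raises the barrier, counted from the reactant at its lowest located minimum, by 2.5 kcal/mol. Going from B3LYP-D3(BJ)/def2-SVP to ωB97X-D/6-311+G(d,p)//B3LYP-D3(BJ)/def2-SVP, in electronic energy in the gas phase, moves the barrier, counted from the reactant at its lowest located minimum, by 0.7 kcal/mol, which counts as about the same.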